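The question: how high is the barrier of the step `CO[C:1](=[O:8])[N-:6][N+:2]#[C:5]c1ccccc1F>>CO[c:1]1[o:8][c:5](-c2ccccc2F)[n:2][n:6]1` at each level of theory, and how far do the values differ from level to level?

In the reactant, C1 carries a methoxy group and the carbonyl oxygen O8, and it is bonded to the negatively charged N6. N6 is bonded to the positively charged N2, and N2 is triply bonded to C5. C5 carries a phenyl ring with a fluorine on the ring carbon next to the point of attachment. The chain from O8 to C5 runs through C1, N6 and N2. The product `CO[c:1]1[n:6][n:2][c:5](-c2ccccc2F)[o:8]1` has a five-membered ring with one oxygen and two nitrogens. The new bond is C5-O8. In the drawn product, N6-C1 gains double-bond character, N2-C5 drops from a triple to a double bond and C1-O8 drops to a single bond. The step drawn here, read from left to right, is a ring closure of an N-acyl nitrile imine to a 1,3,4-oxadiazole. The ring closes through the carbonyl oxygen of the alkoxycarbonyl group on nitrogen, not through that group's alkoxy oxygen.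

How high does the saddle point of this closure stand above the reactant? How far apart are the values from the various levels? The saddle point and the minima on both sides were optimised at B3LYP-D3(BJ)/def2-SVP, and every other level is a single point on those geometries. Unless something else is named, barriers are counted from the reactant at its lowest located minimum and given in electronic energy, in the gas phase, at B3LYP-D3(BJ)/def2-SVP. The closure has a barrier of 11.7 kcal/mol in electronic energy above the reactant at its lowest located minimum at B3LYP-D3(BJ)/def2-SVP in the gas phase. Beside this stands a barrier of 13.2 kcal/mol in electronic energy above the reactant at its lowest located minimum at B3LYP/def2-SVP//B3LYP-D3(BJ)/def2-SVP in the gas phase. Another functional on the same basis set gives a barrier of 12.2 kcal/mol in electronic energy above the reactant at its lowest located minimum at ωB97X-D/def2-SVP//B3LYP-D3(BJ)/def2-SVP in the gas phase. Another basis set then brings a barrier of 11.7 kcal/mol in electronic energy above the reactant at its lowest located minimum at ωB97X-D/6-311+G(d,p)//B3LYP-D3(BJ)/def2-SVP in the gas phase. Two levels remain, and the next of them has a barrier of 11.7 kcal/mol in electronic energy above the reactant at its lowest located minimum at PBE0-D3(BJ)/def2-TZVP//B3LYP-D3(BJ)/def2-SVP in the gas phase. The closing entry is a barrier of 13.5 kcal/mol in electronic energy above the reactant at its lowest located minimum at M06-2X/def2-TZVP//B3LYP-D3(BJ)/def2-SVP in the gas phase.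

Now the reaction energy, in the same order of levels. The step comes with a -20.6 kcal/mol reaction energy in electronic energy between the reactant and the product, each at its lowest located minimum at B3LYP-D3(BJ)/def2-SVP in the gas phase. Beside this stands a -19.6 kcal/mol reaction energy in electronic energy between the reactant and the product, each at its lowest located minimum at B3LYP/def2-SVP//B3LYP-D3(BJ)/def2-SVP in the gas phase. The next entry is a -26.5 kcal/mol reaction energy in electronic energy between the reactant and the product, each at its lowest located minimum at ωB97X-D/def2-SVP//B3LYP-D3(BJ)/def2-SVP in the gas phase. After it comes a -25.4 kcal/mol reaction energy in electronic energy between the reactant and the product, each at its lowest located minimum at ωB97X-D/6-311+G(d,p)//B3LYP-D3(BJ)/def2-SVP in the gas phase. The calculation also has a -25.3 kcal/mol reaction energy in electronic energy between the reactant and the product, each at its lowest located minimum at PBE0-D3(BJ)/def2-TZVP//B3LYP-D3(BJ)/def2-SVP in the gas phase. The closing entry is a -26.3 kcal/mol reaction energy in electronic energy between the reactant and the product, each at its lowest located minimum at M06-2X/def2-TZVP//B3LYP-D3(BJ)/def2-SVP in the gas phase.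

How far does each barrier stand from the one at the geometry's own level? The dispersion term comes up for its own answer: at B3LYP-D3(BJ)/def2-SVP, in electronic energy, the D3(BJ) dispersion term lowers the barrier, counted from the reactant at its lowest located minimum, by 1.5 kcal/mol. The next shift belongs to the other functional on the same basis set: set against B3LYP-D3(BJ)/def2-SVP, ωB97X-D/def2-SVP//B3LYP-D3(BJ)/def2-SVP moves the barrier, counted from the reactant at its lowest located minimum, by 0.5 kcal/mol: the two values count as about the same; both barriers are in electronic energy in the gas phase. Another basis set comes next: set against B3LYP-D3(BJ)/def2-SVP, ωB97X-D/6-311+G(d,p)//B3LYP-D3(BJ)/def2-SVP moves the barrier, counted from the reactant at its lowest located minimum, by 0.0 kcal/mol: the two values count as about the same; both barriers are in electronic energy in the gas phase. Two shifts remain to be stated. The one in line is this: set against B3LYP-D3(BJ)/def2-SVP, PBE0-D3(BJ)/def2-TZVP//B3LYP-D3(BJ)/def2-SVP moves the barrier, counted from the reactant at its lowest located minimum, by 0.0 kcal/mol: the two values count as about the same; both barriers are in electronic energy in the gas phase. The closing shift completes the answer: set against B3LYP-D3(BJ)/def2-SVP, M06-2X/def2-TZVP//B3LYP-D3(BJ)/def2-SVP raises the barrier, counted from the reactant at its lowest located minimum, by 1.8 kcal/mol; both barriers are in electronic energy in the gas phase.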